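The three-atom partner `[CH:1]#[N+:8][NH-:5]` is a chain: C1 carries one hydrogen and is drawn with a triple bond to N8, which bears the formal positive charge, and N8 is joined to N5, which carries one hydrogen and the formal negative charge. The other partner, `CN(C)C(=O)[CH:6]=[CH2:4]`, has a carbon-carbon double bond between C6 and C4. C4 is an unsubstituted methylene end, while C6 carries one hydrogen and the carbonyl carbon of the dimethylamide group. In the product `CN(C)C(=O)[C@@H:6]1[CH:1]=[N:8][NH:5][CH2:4]1` a five-membered ring has closed. C1-C6 forms and N5-C4 forms, C1-N8 drops to a double bond and C6-C4 drops to a single bond. The carbon that bears the amide group thus ends up next to C1, and the methylene carbon next to N5. At the saddle point the reacting atoms form a ring of five atoms, and the amide carbonyl group is s-cis to the reacting C6-C4 double bond.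

From the structures alone the forecaster reasoned that a three-atom partner of this kind is highly reactive. It reasoned that additions of such a partner to an alkene bearing a carbonyl group should have low barriers. The forecaster argued that this partner carries only hydrogens at both ends, so the barrier should lie at the low end of the usual range. For the reaction energy, the forecaster reasoned that two pi bonds are traded for two sigma bonds and a ring. It thought that the charged, linear chain is also given up, so the step should release a great deal of energy.

One convention has to be fixed for the energies: what follows is electronic energy at ωB97M-V/def2-TZVP on geometries from B3LYP-D3(BJ)/def2-SVP in the gas phase wherever nothing else is named, with each barrier counted from the separated molecules. For the height of the saddle point, the calculation gives a barrier of 3.7 kcal/mol in electronic energy above the separated molecules at ωB97M-V/def2-TZVP//B3LYP-D3(BJ)/def2-SVP in the gas phase. The blind forecast of 7.0 kcal/mol for the barrier in electronic energy above the separated molecules at ωB97M-V/def2-TZVP//B3LYP-D3(BJ)/def2-SVP in the gas phase came out 3.3 kcal/mol too high. Between the two sides, the computed result is a reaction energy in electronic energy between the separate, relaxed molecules of the two sides at ωB97M-V/def2-TZVP//B3LYP-D3(BJ)/def2-SVP in the gas phase that comes to -67.7 kcal/mol. As to this second quantity, the blind forecast of -56.0 kcal/mol for the reaction energy in electronic energy between the separate, relaxed molecules of the two sides at ωB97M-V/def2-TZVP//B3LYP-D3(BJ)/def2-SVP in the gas phase came out 11.7 kcal/mol too high.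

The same saddle point carries other numbers when the same geometries are evaluated at other levels: the barrier in electronic energy above the separated molecules in the gas phase, always with the saddle point and the minima on both sides as optimised at B3LYP-D3(BJ)/def2-SVP, comes to 0.8 kcal/mol at B3LYP-D3(BJ)/def2-SVP, 1.8 kcal/mol at PBE0-D3(BJ)/def2-TZVP, 3.2 kcal/mol at ωB97X-D/def2-SVP, 5.7 kcal/mol at ωB97X-D/def2-TZVP and 3.7 kcal/mol at ωB97M-V/def2-TZVP. Against the geometry's own level, going from B3LYP-D3(BJ)/def2-SVP to ωB97X-D/def2-SVP//B3LYP-D3(BJ)/def2-SVP, in electronic energy in the gas phase, raises the barrier, counted from the separated molecules, by 2.4 kcal/mol. With the triple-zeta basis, going from B3LYP-D3(BJ)/def2-SVP to ωB97X-D/def2-TZVP//B3LYP-D3(BJ)/def2-SVP, in electronic energy in the gas phase, raises the barrier, counted from the separated molecules, by 4.9 kcal/mol.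

The medium is the remaining variable. For acetonitrile, going from the gas phase to a conductor-like polarizable continuum model of acetonitrile at B3LYP-D3(BJ)/def2-SVP, in electronic energy, raises the barrier, counted from the separated molecules, by 2.0 kcal/mol, and going from the gas phase to the SMD (solvation model based on density) continuum model of acetonitrile at B3LYP-D3(BJ)/def2-SVP, in electronic energy, raises the barrier, counted from the separated molecules, by 1.2 kcal/mol. For toluene, going from the gas phase to a conductor-like polarizable continuum model of toluene at B3LYP-D3(BJ)/def2-SVP, in electronic energy, raises the barrier, counted from the separated molecules, by 1.1 kcal/mol, and going from the gas phase to the SMD (solvation model based on density) continuum model of toluene at B3LYP-D3(BJ)/def2-SVP, in electronic energy, moves the barrier, counted from the separated molecules, by 0.3 kcal/mol, which counts as about the same.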